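`COc1cccc(-c2ccc[c:5]([C:3](=O)[N:2]=[N+:8]=[N-:7])c2)c1`

On the ring carbon C5 sits a carbonyl carbon, C3. C3 carries its oxygen and N2, the end of an azide chain that runs N2, N8, N7, with a formal positive charge on N8 and a formal negative charge on N7. The ring that holds C5 also bears a second benzene ring, with one ring carbon between C5 and the link, and that second ring carries a methoxy group. The step as drawn is `COc1cccc(-c2ccc[c:5]([C:3](=O)[N:2]=[N+:8]=[N-:7])c2)c1>>COc1cccc(-c2ccc[c:5]([N:2]=[C:3]=O)c2)c1.[N:8]#[N:7]`.

The step drawn here, read from left to right, is a Curtius rearrangement.

Which bonds must change? Reading the two sides against each other, C5-N2 forms, while C5-C3 breaks and N2-N8 breaks. C3-N2 rises to a double bond in `COc1cccc(-c2ccc[c:5]([N:2]=[C:3]=O)c2)c1`, and N8 and N7 leave as `N#N`. C5 ends up on N2, and C3 keeps its oxygen.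

Where do the structures of this step come from? The saddle point and the minima on both sides were optimised at B3LYP-D3(BJ)/def2-SVP in the gas phase, and every other level named below is a single point on those geometries. The drawings leave two questions open: how high is the barrier, and how far does the number differ from level to level?

How high, then, at the level of the geometry? Unless something else is named, an energy here is an electronic energy at B3LYP-D3(BJ)/def2-SVP in the gas phase, and a barrier is counted from the reactant at its lowest located minimum. For this shift of C5 the calculation has a barrier in electronic energy above the reactant at its lowest located minimum at B3LYP-D3(BJ)/def2-SVP in the gas phase that comes to 41.1 kcal/mol. The finished step comes out with a reaction energy in electronic energy between the separate, relaxed molecules of the two sides at B3LYP-D3(BJ)/def2-SVP in the gas phase that comes to -43.7 kcal/mol.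

What does the dispersion term do to that barrier? At B3LYP-D3(BJ)/def2-SVP, in electronic energy, the D3(BJ) dispersion term moves the barrier, counted from the reactant at its lowest located minimum, by 0.4 kcal/mol, which counts as about the same. Take the term away and keep the basis set, and the single points yield a barrier in electronic energy above the reactant at its lowest located minimum at B3LYP/def2-SVP//B3LYP-D3(BJ)/def2-SVP in the gas phase that comes to 40.7 kcal/mol. For the finished step they yield a reaction energy in electronic energy between the separate, relaxed molecules of the two sides at B3LYP/def2-SVP//B3LYP-D3(BJ)/def2-SVP in the gas phase that comes to -46.9 kcal/mol.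

What comes of changing the functional and the basis set at once? On the same structures the calculation arrives at a barrier in electronic energy above the reactant at its lowest located minimum at M06-2X/6-31G(d)//B3LYP-D3(BJ)/def2-SVP in the gas phase that comes to 37.9 kcal/mol. In electronic energy in the gas phase, the change from B3LYP-D3(BJ)/def2-SVP to M06-2X/6-31G(d)//B3LYP-D3(BJ)/def2-SVP lowers the barrier, counted from the reactant at its lowest located minimum, by 3.2 kcal/mol. The two ends of the step stand at a reaction energy in electronic energy between the separate, relaxed molecules of the two sides at M06-2X/6-31G(d)//B3LYP-D3(BJ)/def2-SVP in the gas phase that comes to -49.2 kcal/mol.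

One level remains, with another functional and the basis set of the geometry's own level. What does it give? Its single points come to a barrier in electronic energy above the reactant at its lowest located minimum at ωB97X-D/def2-SVP//B3LYP-D3(BJ)/def2-SVP in the gas phase that comes to 43.5 kcal/mol. The finished step has a reaction energy in electronic energy between the separate, relaxed molecules of the two sides at ωB97X-D/def2-SVP//B3LYP-D3(BJ)/def2-SVP in the gas phase that comes to -46.3 kcal/mol. Set against the geometry's own level, in electronic energy in the gas phase, the change from B3LYP-D3(BJ)/def2-SVP to ωB97X-D/def2-SVP//B3LYP-D3(BJ)/def2-SVP raises the barrier, counted from the reactant at its lowest located minimum, by 2.4 kcal/mol.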